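Read this step with me before we say anything about it: `C/[CH:2]=[CH:4]/[CH2:5][CH2:8]/[CH:6]=[CH:3]/c1ccccc1Cl>>C[C@H:2]([CH:4]=[CH2:5])[C@H:3](c1ccccc1Cl)[CH:6]=[CH2:8]`. The forecaster thought that this step would run uphill. What is there to see in the drawing? On the left, the chlorophenyl ring stands on C3, one end of the C6-C3 double bond, and the methyl group stands on C2, one end of the internal C2-C4 double bond. On the right, C4-C5 and C8-C6 are terminal double bonds, and the ring stands on a saturated carbon joined to the carbon that carries the methyl group. You can read the changes straight off the two structures: C5-C8 breaks, C2-C3 forms, C4-C5 and C8-C6 rise to double bonds, and C2-C4 and C6-C3 drop to single bonds.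

As drawn, from left to right, this step is a Cope rearrangement.

The forecaster reasoned that the ring would lose its conjugation on the way across. It reasoned that an uphill step should have a transition state displaced toward the product. You would then expect a late saddle point, with C2-C3 already fairly short and C5-C8 already rather long. The forecaster also reasoned that the aryl group would loosen the six-atom array and make both partial bonds somewhat longer. And the height? The forecaster judged that the barrier would start from the intrinsic cost of a chair path, would come down a little for the aryl terminus and would go up for the uphill energy.

Now open the calculation. The setting, unless another is named: electronic energy, ωB97M-V/def2-TZVP//B3LYP-D3(BJ)/def2-SVP, the gas phase, with a barrier measured from the reactant at its lowest located minimum. Start with the two ends of the step, which are separated by a 4.7 kcal/mol reaction energy between the reactant and the product, each at its lowest located minimum, in electronic energy at ωB97M-V/def2-TZVP//B3LYP-D3(BJ)/def2-SVP in the gas phase. What lies between them? The path has a single stage, and its saddle point has a single imaginary frequency of 448i cm-1. How high is that saddle point? Keeping the structures of the saddle point and of the minima on both sides as B3LYP-D3(BJ)/def2-SVP gave them, the barrier in electronic energy above the reactant at its lowest located minimum in the gas phase is 33.8 kcal/mol at B3LYP-D3(BJ)/def2-SVP, 33.3 kcal/mol at B3LYP-D3(BJ)/6-31G(d), 37.1 kcal/mol at M06-2X/def2-TZVP, 40.8 kcal/mol at ωB97X-D/def2-SVP and 39.1 kcal/mol at ωB97M-V/def2-TZVP. The blind forecast of 34.0 kcal/mol for the barrier in electronic energy above the reactant at its lowest located minimum at ωB97M-V/def2-TZVP//B3LYP-D3(BJ)/def2-SVP in the gas phase came out 5.1 kcal/mol too low.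

Does the medium matter for this climb? Going from the gas phase to the SMD (solvation model based on density) continuum model of toluene at B3LYP-D3(BJ)/def2-SVP, in electronic energy, raises the barrier, counted from the reactant at its lowest located minimum, by 1.1 kcal/mol. Likewise, going from the gas phase to the SMD (solvation model based on density) continuum model of acetonitrile at B3LYP-D3(BJ)/def2-SVP, in electronic energy, moves the barrier, counted from the reactant at its lowest located minimum, by 0.9 kcal/mol: the two values count as about the same.

Next, look at the geometry, taking the new bond as your starting point. The optimised path has C2-C3 at 1.56 Å at the product end of the path, and the saddle point has C2-C3 at 2.17 Å at the transition state. The forecast of 1.95 Å for C2-C3 came out 0.22 Å too short. Now the bond that breaks: the path begins with C5-C8 at 1.55 Å at the reactant end of the path, and the saddle point has C5-C8 at 2.26 Å at the transition state. The forecast of 2.05 Å for C5-C8 came out 0.21 Å too short.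

You need one convention for the last question: bond orders are Wiberg bond orders in the IAO basis and charges are IAO charges, at B3LYP-D3(BJ)/def2-SVP. So where along the way does the saddle point stand? The two sigma bonds show a C2-C3 bond order of 0.42 at the transition state and a C5-C8 bond order of 0.34. Around the ring you find a C4-C5 bond order of 1.53 and a C8-C6 bond order of 1.55, and beside them a C2-C4 bond order of 1.38 and a C6-C3 bond order of 1.34. Counted as progress, C2-C3 has made 44% of its change in bond order, and C5-C8 has made 65% of its change in bond order. On average the two forming and breaking bonds stand at 54% of their change in bond order, and the calculation adds a synchronicity of 0.81 at the transition state. The blind forecast that the transition state would be late does not hold: the saddle point is central.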